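The bonds to be made and broken are read from the labelled reaction `CC(C)C[N+:2]([BH3-:3])=[CH2:9]>>CC(C)C[N:2]([BH2:3])[CH3:9]`. The step drawn here, read from left to right, is a hydride shift from boron to carbon in the Lewis adduct of a borane and an imine. The step starts from the Lewis adduct of the borane and the imine, and the B-N bond stays; the saddle point and the path are computed here for that adduct alone, in the gas phase. The new bond is H3-C9, and the bond that is gone is B3-H3. On the reactant side, N2 carries a formal positive charge and has three partners: the methylene carbon C9 through a double bond, B3 through a single bond, and the methylene end of an isobutyl group through a single bond. B3 carries a formal negative charge and three hydrogen atoms, H3 among them. H3 passes from B3 to C9. On the product side, N2 and B3 have no formal charge. C9-N2 drops to a single bond, and C9 is a methyl carbon on N2, with H3 as one of its three hydrogen atoms. B3 has two hydrogen atoms and N2 as its three partners, and N2 has three single bonds, to B3, to C9 and to the isobutyl group. Electronic energies in the gas phase are used throughout; each reaction energy is taken between the reactant and the product, each at its lowest located minimum; the geometries come from B3LYP-D3(BJ)/def2-SVP and stay the same at both levels. From B3LYP-D3(BJ)/def2-SVP to B3LYP-D3(BJ)/def2-TZVP this step's reaction energy goes from -29.5 kcal/mol to -28.1 kcal/mol: the reaction energy shifts by +1.4 kcal/mol. For this class (108 counted steps), the shift has its median at +1.3 kcal/mol; +0.9 kcal/mol to +1.6 kcal/mol holds eight of ten; among those counted, this step lies inside that span. With a further step of this class in hand, its reaction energy at B3LYP-D3(BJ)/def2-SVP plus 1.3 kcal/mol stands for the one at B3LYP-D3(BJ)/def2-TZVP, allowing 0.4 kcal/mol, that span's farthest reach from its median; that margin is on the change of level alone. Worked on this step, -29.5 kcal/mol plus 1.3 kcal/mol makes -28.2 kcal/mol, where B3LYP-D3(BJ)/def2-TZVP gives -28.1 kcal/mol, a gap of 0.1 kcal/mol, inside the margin; taken over unchanged, the value at B3LYP-D3(BJ)/def2-SVP would lie 1.4 kcal/mol from the one at B3LYP-D3(BJ)/def2-TZVP.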